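Start with the bonds, and take their labels from the reaction as drawn: `CC(=O)Oc1ccc(-[c:7]2[n:5][s:1][c:4](=O)[o:9]2)o1>>CC(=O)Oc1ccc([C:7]#[N+:5][S-:1])o1.O=[C:4]=[O:9]`. As drawn, from left to right, this step is a loss of carbon dioxide from a 1,3,4-oxathiazol-2-one to a nitrile sulfide. Two bonds break, C7-O9 and S1-C4. Which new bonds do you have to draw? None between atoms that were apart: every pair of atoms joined on the right is joined on the left as well. What is new on the product side is the order of two bonds. There, C7-N5 is a triple bond, where the ring on the left has it double, and C4-O9 rises to a double bond.

What stands on the left? One molecule, a furan ring with two substituents, one on each carbon next to the ring oxygen. One substituent is an acetoxy group, bonded to the furan through its ester oxygen. The other is a five-membered heterocycle. Its ring runs through C7, N5, S1, C4 and O9. What sits at the reacting atoms? C7 carries the furan ring, C4 carries a carbonyl oxygen outside the ring, and N5 and S1 carry no substituent.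

And the right side? Two molecules. The first is the nitrile sulfide, in which the furan with its acetoxy group carries a chain of C7, N5 and S1. N5 bears a formal positive charge, and S1, at the end of the chain, a formal negative charge. The second is carbon dioxide, in which C4 holds O9 and the former carbonyl oxygen, each by a double bond.

Each reaction energy is taken between the separate, relaxed molecules of the two sides; the energies are electronic, in the gas phase; only the level of the energy changes: the geometries are those of B3LYP-D3(BJ)/def2-SVP. This step's reaction energy reads 17.2 kcal/mol at M06-2X/def2-TZVP and 21.8 kcal/mol at ωB97M-V/def2-TZVP; the shift is +4.6 kcal/mol. Over 261 counted steps of this class, the shift has a median of +4.7 kcal/mol, eight of ten from +4.4 kcal/mol to +5.0 kcal/mol; this step is among those counted and lies inside that span. As to a further step of the class, the class's rule gives its reaction energy at ωB97M-V/def2-TZVP as the one at M06-2X/def2-TZVP plus 4.7 kcal/mol, give or take 0.3 kcal/mol, as far as that span reaches from the median; it is the shift's spread that the margin measures: how near either level comes to the true value is another matter. On this step: 17.2 kcal/mol plus 4.7 kcal/mol gives 21.9 kcal/mol; at ωB97M-V/def2-TZVP the calculation gives 21.8 kcal/mol; the difference, 0.1 kcal/mol, is inside the margin.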